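The question is what barrier two calculations on one set of geometries give for this step, and where the step stands among its class. Read from the reaction `O[CH3:6].C=[C:7](C)[NH:9]N>>C=[C:7](C)[CH2:6]O.N[NH2:9]`, the reacting carbon C6 bears a hydroxyl group, and the reacting carbon C7 bears a methyl group and a double bond to a methylene end, next to N9, which bears an amino group. This step is classed by the bonds that change in it: a carbon-carbon bond forms, a hydrogen-nitrogen bond forms, a carbon-hydrogen bond breaks and a carbon-nitrogen bond breaks; the other members are steps that start from two molecules, taken from a public data set and computed anew, that share this pattern. In the steps of one class the same bonds change and the same ones share an atom; the members have at most 10 non-hydrogen atoms. One molecule is methanol, `[CH3:6]O`, and H6 is one of the three hydrogens on its C6. The partner, `C=[C:7](C)[NH:9]N`, is a hydrazine whose N9 carries one hydrogen besides the amino group and the alkenyl carbon C7. Neither molecule carries a formal charge as drawn. C6-H6 breaks and N9-C7 breaks; C6-C7 forms and H6-N9 forms. At the saddle point the reacting atoms C6, H6, N9 and C7 form a ring of four atoms. The products are methallyl alcohol, `C=[C:7](C)[CH2:6]O`, in which C6 now bears C7 beside its hydroxyl group and two hydrogens, and hydrazine, `N[NH2:9]`, whose N9 now bears the former H6 in place of C7. Electronic energies in the gas phase, barriers from the separated molecules; both levels on geometries from B3LYP-D3(BJ)/def2-SVP. 81.6 kcal/mol at B3LYP/def2-SVP, 76.3 kcal/mol at B3LYP-D3(BJ)/def2-SVP: this step's barrier moves by -5.3 kcal/mol between the two. For that change the class's median is -6.1 kcal/mol over 130 steps computed alike; eight of ten lie between -7.7 kcal/mol and -4.8 kcal/mol; this step lies inside that span. What carries over to a next step computed alike is the barrier at B3LYP/def2-SVP plus the class's median, with an allowance of 1.6 kcal/mol, as an estimate of the barrier at B3LYP-D3(BJ)/def2-SVP: eight of ten or more of the counted steps lay inside. Taken as it is, this step's barrier at B3LYP/def2-SVP misses the one at B3LYP-D3(BJ)/def2-SVP by 5.3 kcal/mol; the class's median added gives a sum of 75.5 kcal/mol, 0.8 kcal/mol away: within the allowance. This step is one of the 130 steps counted.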